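`[H]/N=[C:8]1\[C:7](=C)[C:2](=O)[CH2:3]1`

How far apart do the two calculated barriers of this ring splitting lie, and what allowance do I make on a next step of the same kind?

Let us begin with the groups on the four ring carbons, as drawn: C8 carries an imine group whose nitrogen bears one hydrogen, C7 an exocyclic methylene group, C2 a ketone oxygen, and C3 two hydrogens. The whole reaction runs: `[H]/N=[C:8]1\[C:7](=C)[C:2](=O)[CH2:3]1>>N=[C:8]=[CH2:3].C=[C:7]=[C:2]=O`. Two carbon-carbon bonds break and two carbon-carbon single bonds become double bonds: this step and the other members of its class, steps that start from one molecule, taken from two public data sets and computed anew, share this pattern of bonds. The class takes in which changing bonds share an atom and leaves out all else in a structure; in size the members go up to 10 non-hydrogen atoms.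

The reactant is a four-membered carbon ring with the members C8, C7, C2 and C3 in that order. C3 lies between the ketone carbon C2 and the imine carbon C8, and C7 lies between the same two atoms. The two bonds that go stand opposite each other in the ring: C3-C2 breaks, and C8-C7 breaks. Of the two ring bonds that remain, C3-C8 rises to a double bond, and C2-C7 rises to a double bond. At the saddle point the reacting atoms form a ring of four atoms. Two open chains leave the step. In one, C8 is the centre, with double bonds to C3 and to nitrogen. In the other, C2 has double bonds to C7 and to oxygen, and C7 now has double bonds on both sides.

Both barriers are electronic energies in the gas phase, counted from the minimum at the reactant end of the path, on geometries from B3LYP-D3(BJ)/def2-SVP. This step's barrier reads 62.3 kcal/mol at B3LYP-D3(BJ)/def2-SVP and 65.6 kcal/mol at ωB97M-V/def2-TZVP, a move by +3.3 kcal/mol. In its class, 67 steps computed alike, the same change comes to +4.6 kcal/mol in the median and to between +2.3 kcal/mol and +6.7 kcal/mol in eight of ten: this step lies inside that span. For a next step computed alike expect the barrier at ωB97M-V/def2-TZVP within 2.3 kcal/mol of its barrier at B3LYP-D3(BJ)/def2-SVP plus the class's median: of the steps counted, eight of ten or more bear that out. Left as it stands, this step's 62.3 kcal/mol at B3LYP-D3(BJ)/def2-SVP lies 3.3 kcal/mol from its barrier at ωB97M-V/def2-TZVP; with the median added the sum reads 66.9 kcal/mol and misses by 1.3 kcal/mol: within the allowance. This step is itself among the 67 steps counted.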